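On the geometries of one optimisation, what barrier and what reaction energy does each level of theory give for the step below, and how far does each barrier lie from the barrier at the geometry's own level?

In `C[N-:6][N+:5]#[C:1]c1ccccc1.CS[C:9]#[CH:2]>>CS[c:9]1[n:6](C)[n:5][c:1](-c2ccccc2)[cH:2]1`, the phenyl ring sits on C1, which is triply bonded to N5. N5 bears the formal positive charge and is joined to N6, which bears the formal negative charge and a methyl group. In the alkyne, C9 carries the methylthio group through its sulfur, and C2, at the other end of the triple bond, carries a hydrogen. Two bonds must form, C1-C2 and N6-C9. The drawn product is a ring of five atoms, N5, N6, C9, C2 and C1, with the phenyl ring still on C1, the methyl group still on N6 and the methylthio group still on C9.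

The step drawn here, read from left to right, is a 1,3-dipolar cycloaddition of a nitrile imine to an alkyne.

The saddle point and the minima on both sides of it were optimised at B3LYP-D3(BJ)/def2-SVP, and each other level here is a single point on those geometries. Several questions are open. How high is the barrier at the geometry's own level? What do two other basis sets give with the same functional? What does a second functional give? And what reaction energy goes with each?

Unless something else is named, barriers are counted from the complex of the two partners and given in electronic energy, in the gas phase, at B3LYP-D3(BJ)/def2-SVP. The calculation gives a barrier that comes to 7.8 kcal/mol above the complex of the two partners, in electronic energy at B3LYP-D3(BJ)/def2-SVP in the gas phase. Between the two ends of the step stands a -106.8 kcal/mol reaction energy between the minima at the two ends of the path, in electronic energy at B3LYP-D3(BJ)/def2-SVP in the gas phase.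

Now the basis set is exchanged while the functional stays. The step then has a barrier that comes to 6.6 kcal/mol above the complex of the two partners, in electronic energy at B3LYP-D3(BJ)/6-31G(d)//B3LYP-D3(BJ)/def2-SVP in the gas phase. The same path carries a -107.4 kcal/mol reaction energy between the minima at the two ends of the path, in electronic energy at B3LYP-D3(BJ)/6-31G(d)//B3LYP-D3(BJ)/def2-SVP in the gas phase. How far is that barrier from the first value? In electronic energy in the gas phase, the change from B3LYP-D3(BJ)/def2-SVP to B3LYP-D3(BJ)/6-31G(d)//B3LYP-D3(BJ)/def2-SVP lowers the barrier, counted from the complex of the two partners, by 1.2 kcal/mol.

The other basis set is the next question. This single point yields a barrier that comes to 8.4 kcal/mol above the complex of the two partners, in electronic energy at B3LYP-D3(BJ)/def2-TZVP//B3LYP-D3(BJ)/def2-SVP in the gas phase. Its path carries a -99.4 kcal/mol reaction energy between the minima at the two ends of the path, in electronic energy at B3LYP-D3(BJ)/def2-TZVP//B3LYP-D3(BJ)/def2-SVP in the gas phase. And the distance from the first value? In electronic energy in the gas phase, the change from B3LYP-D3(BJ)/def2-SVP to B3LYP-D3(BJ)/def2-TZVP//B3LYP-D3(BJ)/def2-SVP moves the barrier, counted from the complex of the two partners, by 0.6 kcal/mol: the two values count as about the same.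

The remaining level exchanges the functional as well as the basis set. Here the step has a barrier that comes to 9.5 kcal/mol above the complex of the two partners, in electronic energy at ωB97M-V/def2-TZVP//B3LYP-D3(BJ)/def2-SVP in the gas phase. For the path from end to end, the result is a -110.6 kcal/mol reaction energy between the minima at the two ends of the path, in electronic energy at ωB97M-V/def2-TZVP//B3LYP-D3(BJ)/def2-SVP in the gas phase. What separates this barrier from the first value? In electronic energy in the gas phase, the change from B3LYP-D3(BJ)/def2-SVP to ωB97M-V/def2-TZVP//B3LYP-D3(BJ)/def2-SVP raises the barrier, counted from the complex of the two partners, by 1.7 kcal/mol.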